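Which bonds have to be made here, and which broken? Read them off the drawing: `CC(C)[C:4]#[N+:9][O-:5].c1ccc([C:7]#[CH:6])nc1>>CC(C)[c:4]1[n:9][o:5][cH:6][c:7]1-c1ccccn1`. As drawn, from left to right, this step is a 1,3-dipolar cycloaddition of a nitrile oxide to an alkyne. Two bonds form, C4-C7 and O5-C6. And what breaks? No bond is gone on the product side; C4-N9 and C7-C6 are triple bonds on the left, and each drops to a double bond in the ring of the product, written with alternating bonds. What are you looking at on the left? One molecule is the nitrile oxide: C4 carries an isopropyl group and a triple bond to N9, and N9, with a formal positive charge, is bonded to O5, with a formal negative charge. The other is a pyridine ring with an ethynyl group on the carbon next to the ring nitrogen; C7 is the alkyne carbon attached to that ring, and C6 is the terminal carbon, with one hydrogen. And on the right? You have one molecule, an isoxazole, whose ring of five atoms runs C4, N9, O5, C6, C7 and carries no formal charges. By reaction energy is meant the difference between the separate, relaxed molecules of the two sides; both levels are run on one set of geometries, from B3LYP-D3(BJ)/def2-SVP; electronic energies in the gas phase are used throughout. This step's reaction energy is -76.0 kcal/mol at B3LYP/def2-SVP and -83.9 kcal/mol at B3LYP-D3(BJ)/def2-SVP: the reaction energy shifts by -7.9 kcal/mol. Among the 373 steps counted for this class, the shift has a median of -6.9 kcal/mol, eight of ten from -8.4 kcal/mol to -5.3 kcal/mol; among those counted, this step lies inside that span. As to a further step of the class, take 6.9 kcal/mol off its reaction energy at B3LYP/def2-SVP to estimate the one at B3LYP-D3(BJ)/def2-SVP; 1.6 kcal/mol is the margin, as far as that span reaches from the median; such a margin covers the move from one level to the other and says nothing of the error left at the second. On this step: -76.0 kcal/mol less 6.9 kcal/mol gives -82.9 kcal/mol; the calculation at B3LYP-D3(BJ)/def2-SVP has -83.9 kcal/mol; the difference, 1.0 kcal/mol, is inside the margin; without the median shift the two values lie 7.9 kcal/mol apart.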